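`O=[c:8]1[o:7][c:1](-c2ccc(-c3ccccn3)cc2)[n:4][s:9]1`

C8 carries an exocyclic carbonyl oxygen and stands between O7 and S9. C1 stands between O7 and N4 and bears an aryl group: a six-membered carbon ring that carries, para to C1, a second six-membered ring with one nitrogen atom. N4 and S9 are directly bonded, and each has ring neighbours alone. The five-membered ring thus closes through C1, N4, S9, C8 and O7. The step as drawn is `O=[c:8]1[o:7][c:1](-c2ccc(-c3ccccn3)cc2)[n:4][s:9]1>>O=[C:8]=[O:7].c1ccc(-c2ccc([C:1]#[N+:4][S-:9])cc2)nc1`. Set side by side, the two ends of the equation sort the ring atoms into two sets. C8 and O7, with the carbonyl oxygen, leave as carbon dioxide; C1, N4 and S9 stay on the aryl group as a three-atom chain. Two ring bonds break for this: C1-O7 and S9-C8. The nitrogen-sulfur bond stays intact, and so does the bond from C1 to the aryl group. Two other bonds change in order without breaking. C8-O7 rises to a double bond, and carbon dioxide then holds two carbon-oxygen double bonds, one of them the former carbonyl group. C1-N4 is the double bond of the ring and is drawn as a triple bond in the product. The product chain bears a formal positive charge on N4 and a formal negative charge on S9, while the reactant as drawn has no formal charges. The two six-membered rings of the aryl group are drawn alike on both sides. No hydrogen atom moves and no other molecule takes part: one molecule gives two. How high is the barrier on the way from the ring to these two fragments?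

No structure was relaxed in a solvent: each number there rests on single points at the gas-phase geometries and is set against the gas phase; energies are electronic, at B3LYP-D3(BJ)/def2-SVP, the barrier counted from the minimum at the reactant end of the path; 0.5 kcal/mol or less counts as about the same. For the fragmentation of the ring the calculation gives a barrier of 33.4 kcal/mol in the gas phase. In acetonitrile the conductor-like model lowers the barrier by 0.9 kcal/mol and SMD lowers it by 1.3 kcal/mol. In toluene the conductor-like model lowers the barrier by 0.5 kcal/mol and SMD lowers it by 0.8 kcal/mol: the first counts as about the same as in the gas phase. In the conductor-like model the barrier comes out about the same in acetonitrile and in toluene: 0.4 kcal/mol apart. By charge is meant the IAO charge. The labelled atoms are the ring atoms of the reactant as drawn, C1, N4, S9, C8 and O7: at them C1-O7 and S9-C8 break, C8-O7 rises to a double bond, and C1-N4 is drawn as a triple bond in the product. Signs aside, the labelled atoms bear 0.20 e less charge at the transition state than at the reactant end of the path. In every 100 steps computed alike whose labelled atoms bear over 0.10 e less charge, signs aside, at the transition state, acetonitrile in the conductor-like model lowers the barrier in 31, raises it in 34 and leaves it about the same in 35: this step belongs to the 31 with the lower barrier; in SMD acetonitrile lowers this step's barrier. On the same geometries the more reliable ωB97M-V/def2-TZVP gives this step a gas-phase barrier of 41.0 kcal/mol.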